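`CC(C)C[S@H+:1][SiH2-:7]`

The bonds to be made and broken here are Si7-H1 and S1-H1, in the step `CC(C)C[S@H+:1][SiH2-:7]>>CC(C)C[S:1][SiH3:7]`. As drawn, from left to right, this step is a shift of a hydrogen from sulfur to silicon in the Lewis adduct of a silylene with a single thiol molecule, the second half of the insertion into the S-H bond, computed in the gas phase. The S1-H1 bond breaks, and the new Si7-H1 bond forms in the same step. On the left stands a single neutral molecule, `CC(C)C[SH+:1][SiH2-:7]`, drawn with two formal charges: a positive one on S1 and a negative one on Si7. S1 there bears H1 and an isobutyl group, and the drawing marks a definite configuration at that sulfur. Si7 bears two hydrogens on the left; on the right it bears three, H1 being the new one. The right side is a single neutral molecule as well, `CC(C)C[S:1][SiH3:7]`, a sulfide in which Si7 is the centre of a silyl group. Its drawing carries no formal charge on any atom and marks no configuration at S1. The class is one in which one molecule becomes another; energies, geometries and harmonic frequencies alike come from B3LYP-D3(BJ)/def2-SVP, gas phase; each reaction energy is the difference between the reactant and the product, each at its lowest located minimum: what the product side has, less what the reactant side has; free energies are for ideal gases at 298.15 K, each species at 1 atm; the entropy term of a correction is minus that temperature times the change of entropy, so a loss of entropy gives it a plus sign. The electronic reaction energy of this step, -43.3 kcal/mol, becomes -42.2 kcal/mol in free energy: the correction amounts to +1.1 kcal/mol. The entropy term alone comes to +0.7 kcal/mol: as many molecules leave as entered, and what changes is mostly vibration; the rest of the correction, +0.4 kcal/mol, is zero-point energy and thermal enthalpy. Class aside, over 17,607 computed steps in which one molecule becomes another, none larger than 26 non-hydrogen atoms, the middle one of the corrections is +0.1 kcal/mol; four in five stay between -1.6 kcal/mol and +3.1 kcal/mol; so the rule by the count of molecules reads, for a step of no known class: its electronic reaction energy unchanged, with 3.0 kcal/mol as the margin. Counting this class alone, 141 steps give a median correction of +1.3 kcal/mol, four in five between +0.5 kcal/mol and +2.2 kcal/mol; this step lies inside that range. To estimate the reaction energy in free energy of a further step of this class, add 1.3 kcal/mol to its electronic reaction energy and allow a margin of 0.9 kcal/mol, that range's farthest reach from its median, which covers at least four in five of the counted steps; the two margins come from how far the corrections scatter; the error of the level itself is in neither; a class whose margin is over half of its median (0.9 kcal/mol on 1.3 kcal/mol) settles the correction's sign in four cases of five and leaves its size between +0.5 kcal/mol and +2.2 kcal/mol: the sign carries over, the amount does not. This step by the count of molecules: -43.3 kcal/mol unchanged, against -42.2 kcal/mol from the calculation, a gap of 1.1 kcal/mol, inside the count's margin of 3.0 kcal/mol. By the class's rule the estimate is -43.3 kcal/mol plus 1.3 kcal/mol, or -42.0 kcal/mol: a gap of 0.2 kcal/mol to the computed -42.2 kcal/mol, inside that rule's margin of 0.9 kcal/mol; of the two the class's rule lands nearer.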